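The forecaster's first thought on seeing the structures was that one molecule would attack through its terminal carbon and the other would accept that attack at its central carbonyl carbon. The step drawn here, read from left to right, is a [2+2] cycloaddition of two ketenes to a cyclobutane-1,3-dione. Partner A is `CC(C)[CH:5]=[C:6]=O`, which bears C5 and C6, and partner B is `O=[C:7]=[CH:2]Br`, which bears C2 and C7. The drawn product is a four-membered ring that carries an isopropyl group, a bromine and two carbonyl groups. In that ring C5 bears the isopropyl group, C2 bears the bromine, and C6 and C7 are the carbonyl carbons, which stand opposite each other. Two bonds form, C5-C7 and C6-C2. C5-C6 drops to a single bond, and so does C2-C7.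

The forecaster reasoned that the isopropyl group would push electron density into C5 and make it the nucleophilic end. It also expected the bromine on C2 to make C7 a better electrophile. The forecaster concluded that C5-C7 should therefore be the leading bond, already fairly short at the transition state. C6-C2 should lag behind and still be long. The forecaster pictured the second bond closing once the first was well on its way. The forecaster assumed that the two substituents would ease the electronic barrier. It reasoned that the free-energy barrier would still carry an entropic cost, since two molecules must come together. With the first bond partly formed and the second hardly begun, the transition state should be central.

The calculation locates a saddle point with a single imaginary frequency of 156i cm-1. C5-C7 makes up 32% of the stretching of the two forming bonds in the imaginary mode, and C6-C2 makes up 68% of the stretching of the two forming bonds in the imaginary mode. Along C5-C7, the path ends with a C5-C7 distance of 1.54 Å at the product end of the path, and the transition state has a C5-C7 distance of 1.69 Å at the transition state. The forecast of 1.95 Å for C5-C7 came out 0.26 Å too long. Along C6-C2, the path ends with a C6-C2 distance of 1.55 Å at the product end of the path, and the transition state has a C6-C2 distance of 2.67 Å at the transition state. The forecast of 2.70 Å for C6-C2 came out 0.03 Å too long, which counts as a hit.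

How far have the bonds come at this point? By bond order is meant the Wiberg bond order in the IAO basis, by charge the IAO charge, at B3LYP-D3(BJ)/def2-SVP. The optimised structure has C5-C7 with a bond order of 0.67 at the transition state and C6-C2 with a bond order of 0.13. Within the two partners, it has C5-C6 with a bond order of 1.23 and C2-C7 with a bond order of 1.44. C5-C7 has made 71% of its change in bond order, and C6-C2 has made 14% of its change in bond order. The two forming bonds have made 42% of their change in bond order on average, and the structure has a synchronicity of 0.32 at the transition state. The blind forecast that the transition state would be central holds: the saddle point is central.

Which way does charge move between the partners? Partner A has given up 0.45 e of charge at the transition state, and partner B has taken up 0.45 e of charge at the transition state.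

The next question is what it costs to reach this geometry. Unless something else is named, an energy here is a free energy (low modes after Grimme, 1 M) at ωB97M-V/def2-TZVP on geometries from B3LYP-D3(BJ)/def2-SVP in the gas phase, and a barrier is counted from the separated molecules. The pieces of the cost are electronic ones, each named with its own level. The step requires 11.6 kcal/mol of electronic energy to distort partner A into its transition-state shape at B3LYP-D3(BJ)/def2-SVP in the gas phase. It also requires 28.0 kcal/mol of electronic energy to distort partner B into its transition-state shape at B3LYP-D3(BJ)/def2-SVP in the gas phase. Against these stands an electronic interaction energy of -32.4 kcal/mol between the two distorted partners at the transition state at B3LYP-D3(BJ)/def2-SVP in the gas phase. The step as a whole has a barrier in electronic energy above the separated molecules at B3LYP-D3(BJ)/def2-SVP in the gas phase that comes to 7.1 kcal/mol.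

Four further comparisons concern that same barrier. Going from the gas phase to a conductor-like polarizable continuum model of toluene at B3LYP-D3(BJ)/def2-SVP, in electronic energy, lowers the barrier, counted from the separated molecules, by 4.4 kcal/mol. Going from the gas phase to the SMD (solvation model based on density) continuum model of toluene at B3LYP-D3(BJ)/def2-SVP, in electronic energy, lowers the barrier, counted from the separated molecules, by 3.6 kcal/mol. Going from the gas phase to a conductor-like polarizable continuum model of acetonitrile at B3LYP-D3(BJ)/def2-SVP, in electronic energy, lowers the barrier, counted from the separated molecules, by 8.6 kcal/mol. Going from the gas phase to the SMD (solvation model based on density) continuum model of acetonitrile at B3LYP-D3(BJ)/def2-SVP, in electronic energy, lowers the barrier, counted from the separated molecules, by 9.0 kcal/mol.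

The two ends of the step are separated by a reaction energy of -16.3 kcal/mol in free energy (low modes after Grimme, 1 M) between the separate, relaxed molecules of the two sides at ωB97M-V/def2-TZVP//B3LYP-D3(BJ)/def2-SVP in the gas phase.

How high, then, is the climb in free energy? The barrier in free energy (low modes after Grimme, 1 M) above the separated molecules in the gas phase, always with the saddle point and the minima on both sides as optimised at B3LYP-D3(BJ)/def2-SVP, comes to 20.0 kcal/mol at B3LYP-D3(BJ)/def2-SVP, 18.0 kcal/mol at B3LYP-D3(BJ)/6-31G(d), 21.5 kcal/mol at M06-2X/6-31G(d), 16.7 kcal/mol at PBE0-D3(BJ)/def2-SVP and 23.8 kcal/mol at ωB97M-V/def2-TZVP. The blind forecast of 28.0 kcal/mol for the barrier in free energy (low modes after Grimme, 1 M) above the separated molecules at ωB97M-V/def2-TZVP//B3LYP-D3(BJ)/def2-SVP in the gas phase came out 4.2 kcal/mol too high.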